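Which bonds change, and between which named atoms, in the step `C[C:8]1=[C:10](c2ncco2)[CH2:11][CH:6]=[CH:4][CH2:1]1>>C[c:8]1[c:10](-c2ncco2)[cH:11][cH:6][cH:4][cH:1]1.[H][H]`?

As drawn, from left to right, this step is a loss of dihydrogen from a cyclohexa-1,4-diene to an arene.

The bond H11-H1 has to form, and the bonds H11-C11 and C1-H1 have to break. The reactant is a six-membered carbon ring, running C8, C10, C11, C6, C4, C1, with C10-C8 and C4-C6 drawn as its double bonds. C11 and C1 are its two methylene carbons; they stand opposite each other in the ring, and each carries one of the departing hydrogens, H11 on C11 and H1 on C1. C8 bears a methyl group. C10 bears an oxazole ring, joined through the carbon that lies between that ring's nitrogen and oxygen. The ring bonds C11-C10, C11-C6, C8-C1 and C1-C4, drawn single in the reactant, gain double-bond character in the product, a benzene ring with the methyl and oxazole groups on C8 and C10. C10-C8 and C4-C6 are arene ring bonds there. The second product is dihydrogen, the molecule made of H11 and H1.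

The barriers told here are electronic energies, all at B3LYP-D3(BJ)/def2-SVP; as its zero a barrier has the reactant at its lowest located minimum; the structures are the gas-phase ones throughout, and a solvent model is laid on them in single-point calculations. For this step the calculation gives a barrier of 45.3 kcal/mol in a conductor-like polarizable continuum model of acetonitrile and of 45.7 kcal/mol in the SMD (solvation model based on density) continuum model of acetonitrile, and the shift is +0.4 kcal/mol. Across the 117 steps counted in this class, the barrier shifts by a median of +0.3 kcal/mol, in eight of ten steps by +0.2 kcal/mol to +0.3 kcal/mol; this step belongs to those counted and lies above that span. Where a further step of this class comes in, to get the barrier in the SMD model of acetonitrile, add 0.3 kcal/mol to the one in the conductor-like model of acetonitrile; the margin on that is 0.1 kcal/mol (so far does the span reach from its median); no error of a continuum model is in that margin, only the spread of the shift. Worked through for this step, 45.3 kcal/mol plus 0.3 kcal/mol equals 45.6 kcal/mol; the barrier computed in the SMD model of acetonitrile is 45.7 kcal/mol; the gap, 0.1 kcal/mol, lies inside the margin; with nothing added the gap would be 0.4 kcal/mol; a step past the span's end nearer the median may still be inside the margin, which goes by the longer side.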